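Exam question: for the step `C/[C:3](O)=[C:9](/N)[CH2:6][OH:7]>>C[C:3](O)([OH:7])[C:9](N)=[CH2:6]`, which bonds change between which atoms, what is its barrier in two kinds of calculation, and what allowance serves a next step of its kind?

Sorted by what happens to the bonds, this step stands with steps that start from one molecule, from two public data sets, recomputed alike, in which likewise a carbon-oxygen bond forms, a carbon-oxygen bond breaks, a carbon-carbon single bond becomes a double bond and a carbon-carbon double bond becomes a single bond. For the class it counts which bonds change and which of them share an atom, nothing else in the molecule; no member has more than 10 non-hydrogen atoms.

C3 carries a methyl group and a hydroxyl group and is joined by the drawn double bond to C9. C9 carries an amino group and the methylene carbon C6, and C6 carries the hydroxyl oxygen O7. The reactant is an open-chain alkene of seven non-hydrogen atoms, with oxygen on one alkene carbon and nitrogen on the other. C3, C9 and C6 form a chain of three carbons, and O7 stands on C6 at one end of that chain. The step takes O7 to C3 at the other end: C3-O7 forms and C6-O7 breaks. In the same step C3-C9 drops to a single bond and C6-C9 rises to a double bond. At the saddle point C3, C9, C6 and O7 form a ring of four atoms. In the product C3 is a saturated carbon bearing two hydroxyl groups and the methyl group, C9 bears the amino group and the new double bond, and C6 is a terminal methylene end.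

The geometries come from B3LYP-D3(BJ)/def2-SVP; the barriers, electronic energies in the gas phase, count from the minimum at the reactant end of the path. From M06-2X/def2-TZVP to ωB97M-V/def2-TZVP this step's barrier goes from 64.7 kcal/mol to 59.7 kcal/mol: by -5.0 kcal/mol. Its class, 302 steps computed alike, has a median of -3.6 kcal/mol for that change, with eight of ten from -4.7 kcal/mol to -2.9 kcal/mol: this step lies under the lower end of that span. What carries over to a next step computed alike is the barrier at M06-2X/def2-TZVP plus the class's median, with an allowance of 1.1 kcal/mol, as an estimate of the barrier at ωB97M-V/def2-TZVP: it held in eight of ten or more of these steps. 5.0 kcal/mol is this step's miss with nothing added, 1.4 kcal/mol its miss with the median added (64.7 kcal/mol gives 61.1 kcal/mol, against 59.7 kcal/mol at ωB97M-V/def2-TZVP); the second is outside the allowance. This step is one of the 302 steps counted.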